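The bonds to be made and broken are named by the labels of the step as drawn: `C[N+:1](C)(C)[N-:5][C:6](=[O:2])[c:9]1ccccn1>>C[N:1](C)C.c1cc[c:9]([N:5]=[C:6]=[O:2])nc1`. As drawn, from left to right, this step is a Curtius-type rearrangement of an N-acyl aminimide, the carbon group passing from the acyl carbon to nitrogen as the tertiary amine leaves. C9-N5 is the one new bond, and C9-C6 and N5-N1 are the two that break. The reactant is a single molecule with two opposite formal charges on bonded atoms. N1 bears the positive charge and three methyl groups, and N5 bears the negative charge. N5 has two neighbours in the reactant, N1 and the acyl carbon C6. C6 carries a double bond to O2 and a single bond to C9. C9 belongs to a six-membered ring of five carbons and one nitrogen, and it stands directly beside that ring nitrogen. The products are two molecules, and neither bears a formal charge. One is trimethylamine, with N1 as its nitrogen. The other is a pyridyl isocyanate, in which N5 is bonded to C9 of the ring and C6 lies between N5 and O2, with a double bond to each. C6-N5 rises to a double bond. Every structure stays as optimised in the gas phase; a solvent model changes the energy alone; one level serves throughout, B3LYP-D3(BJ)/def2-SVP, and the energies are electronic; a barrier is counted from the reactant at its lowest located minimum. This step's barrier is 32.3 kcal/mol in the gas phase and 37.7 kcal/mol in a conductor-like polarizable continuum model of acetonitrile; that makes a shift of +5.4 kcal/mol. In the class as counted, 33 steps, a median shift of +5.1 kcal/mol is found, and a span of +4.3 kcal/mol to +6.0 kcal/mol for eight of ten; this step, itself counted, lies within that span. Turning to a further step of this class, add 5.1 kcal/mol to its barrier in the gas phase to estimate the one in the conductor-like model of acetonitrile, in most cases within 0.9 kcal/mol (so far does the span reach from its median); the margin speaks of the shift alone and leaves open whether the continuum model is right. Carried out on this step, the rule gives 32.3 kcal/mol plus 5.1 kcal/mol, that is 37.4 kcal/mol, beside 37.7 kcal/mol computed in the conductor-like model of acetonitrile, a distance of 0.3 kcal/mol, inside the margin; had nothing been added, 5.4 kcal/mol would lie between the two.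

How often such an estimate holds was counted on some computed cases of the class; for further cases it may hold less often.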